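`N#Cc1ccc([S@:2](=O)[O:9][CH2:6][CH:5]=[CH2:8])cc1`

Notes to self on this sulfinate. Reading the drawing: S2 carries three groups, namely an aryl ring, an unlabelled oxygen and O9. The cyano group stands on the ring opposite S2. O9 links S2 to the allyl group: O9 sits on the methylene carbon C6, C6 sits on C5, and C5 is joined by the drawn double bond to the terminal methylene C8. The reaction as drawn:

`N#Cc1ccc([S@:2](=O)[O:9][CH2:6][CH:5]=[CH2:8])cc1>>N#Cc1ccc([S@@:2](=O)([CH2:8][CH:5]=[CH2:6])=[O:9])cc1`

As drawn, from left to right, this step is a [2,3] rearrangement of an allyl sulfinate to an allyl sulfone.

Comparing the two sides, C8-S2 forms and C6-O9 breaks. O9 stays on S2, and O9-S2 rises to a double bond. C5-C6 gains double-bond character and C8-C5 drops to a single bond. So the allyl group ends up on S2 through its other end, C8, and C6 becomes the terminal methylene. S2 has four groups on the right-hand side. The unlabelled oxygen and the aryl ring keep their bonds to S2 as drawn. At the transition state the reacting atoms form a ring of five atoms: S2, O9, C6, C5 and C8.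

Conventions for everything below: barriers are counted from the minimum at the reactant end of the path; unless something else is named they are given in electronic energy, in the gas phase, at B3LYP-D3(BJ)/def2-SVP. One more convention: bond orders are Wiberg bond orders in the IAO basis.

Start with the two drawn bonds, C8-S2 and C6-O9. 25% into the stretch of the path in which the bonds change, the electronic energy at B3LYP-D3(BJ)/def2-SVP in the gas phase stands at 31.4 kcal/mol above the minimum at the reactant end of the path; C8-S2 is 2.59 Å long (bond order 0.14), C6-O9 is 1.89 Å long (0.56).

Where does the transition state lie? The transition state lies at 37% of the stretch of the path in which the bonds change.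

At that saddle point, which of C8-S2 and C6-O9 has come further? At the transition state, C8-S2 is less advanced than C6-O9.

And how far have the bond changes come there overall? Judged by how far the bond changes have come at the transition state, 46% on average (under 40% early, over 60% late), the transition state is central; the per cent of the stretch says where it lies on the way, which is another measure.

How high is the transition state? The calculation gives a 33.3 kcal/mol barrier in electronic energy above the minimum at the reactant end of the path at B3LYP-D3(BJ)/def2-SVP in the gas phase. Beside it stands a 34.7 kcal/mol barrier in electronic energy above the minimum at the reactant end of the path at ωB97M-V/def2-TZVP//B3LYP-D3(BJ)/def2-SVP in the gas phase.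

Do C6-O9 and C8-S2 change together or one after the other? Along the path C6-O9 changes before C8-S2. In numbers, C6-O9 reaches half of its change at 30% of the stretch of the path in which the bonds change, and C8-S2 reaches half of its change at 56% of that stretch. Along the path the bonds change in one stage.

Then C8-S2 and C6-O9 once more. 97% into the stretch of the path in which the bonds change, the electronic energy at B3LYP-D3(BJ)/def2-SVP in the gas phase stands at 14.4 kcal/mol above the minimum at the reactant end of the path; C8-S2 is 1.97 Å long (bond order 0.66), C6-O9 is 2.65 Å long (0.03). The point at 97% of that stretch is not the path's end: its energy stands 12.2 kcal/mol above the minimum at the product end of the path. For the step, the calculation has a reaction energy of 2.2 kcal/mol in electronic energy between the minima at the two ends of the path at B3LYP-D3(BJ)/def2-SVP in the gas phase. Oxidised sulfur needs a larger basis than def2-SVP. This step's reaction energy is better taken from ωB97M-V/def2-TZVP, which on the same geometries gives -11.5 kcal/mol. In electronic energy the step is therefore downhill, not uphill.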